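The three-atom unit `C[N+:4](=[CH2:3])[CH2-:7]` has N4 at its centre. N4 carries a methyl group and the positive formal charge; it is double-bonded to C3, a methylene carbon, and single-bonded to C7, a methylene carbon that bears the negative formal charge. Its partner `CO[CH:2]=[CH2:1]` is an alkene with a double bond between C1 and C2: a methoxy group sits on C2, which also carries one hydrogen, while C1 is an unsubstituted methylene end. As drawn, the two species combine as follows: `C[N+:4](=[CH2:3])[CH2-:7].CO[CH:2]=[CH2:1]>>CO[C@H:2]1[CH2:7][N:4](C)[CH2:3][CH2:1]1`. The step drawn here, read from left to right, is a 1,3-dipolar cycloaddition of an azomethine ylide to an alkene.

Both ends of the three-atom unit are engaged: C3 bonds to C1 and C7 bonds to C2, so two bonds form, C3-C1 and C7-C2. In the drawn product, C3-N4 drops to a single bond and C1-C2 drops to a single bond. That product, `CO[C@@H:2]1[CH2:1][CH2:3][N:4](C)[CH2:7]1`, contains a five-membered ring of one nitrogen and four carbons. The methoxy group stays on C2 and the methyl group stays on N4, and C2 is drawn as a stereocentre. The path followed here passes through the endo transition state, with the methoxy group as the reference group.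

The setting, unless another is named: electronic energy, B3LYP-D3(BJ)/def2-SVP, the gas phase, with a barrier measured from the complex of the two partners. Charges are IAO charges and bond orders are Wiberg bond orders in the IAO basis. Along the path, the two distances to read are C3-C1 and C7-C2, each paired with its bond order. 24% into the stretch of the path in which the bonds change, the electronic energy at B3LYP-D3(BJ)/def2-SVP in the gas phase stands at 3.5 kcal/mol above the complex of the two partners; C3-C1 is 2.51 Å long (bond order 0.20), C7-C2 is 2.57 Å long (0.20). Where does the transition state lie on the path? The transition state comes at 32% of the stretch of the path in which the bonds change. How high is the barrier at that point? The climb comes out as a 3.8 kcal/mol barrier at B3LYP-D3(BJ)/def2-SVP in the gas phase, in electronic energy, above the complex of the two partners. Beside it stands a 5.4 kcal/mol barrier at ωB97M-V/def2-TZVP//B3LYP-D3(BJ)/def2-SVP in the gas phase, in electronic energy, above the complex of the two partners. How far have C3-C1 and C7-C2 changed in bond order at the transition state? At the transition state the two forming bonds stand, on average, at 25% of their change in bond order; under 40% counts as early and over 60% as late, so it is early; the per cent of the stretch measures something else, the place on the way. The path has a single stage.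

The same two bonds, C3-C1 and C7-C2, are the ones to read next. 98% into the stretch of the path in which the bonds change, the electronic energy at B3LYP-D3(BJ)/def2-SVP in the gas phase stands at 47.6 kcal/mol below the complex of the two partners; C3-C1 is 1.66 Å long (bond order 0.95), C7-C2 is 1.75 Å long (0.89). The path goes on beyond the point at 98% of that stretch: the energy there is still 10.5 kcal/mol above the minimum at the product end of the path. The calculation finds a reaction energy of -58.1 kcal/mol at B3LYP-D3(BJ)/def2-SVP in the gas phase, in electronic energy, between the minima at the two ends of the path.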